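The one bond to be made in `C[C:9](=[O:5])[N-:6][N+:2]#[C:7]c1ncco1>>C[c:9]1[o:5][c:7](-c2ncco2)[n:2][n:6]1` is C7-O5, and the drawing shows no bond that breaks. C9-O5 drops to a single bond, N6-C9 rises to a double bond, and C7-N2, drawn triple on the left, stands double on the right. The reactant carries a formal negative charge on N6 and a formal positive charge on N2, and the product carries neither. C9 keeps its methyl group and C7 keeps the other ring.

The step drawn here, read from left to right, is a ring closure of an N-acyl nitrile imine to a 1,3,4-oxadiazole.

Four questions stand open. How high is the saddle point above the reactant? How far does that figure move from one kind of energy to the next? How far does it move when the same geometries are treated at other levels? Where does the step end?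

Throughout, energies are given in electronic energy at ωB97M-V/def2-TZVP//B3LYP-D3(BJ)/def2-SVP in the gas phase, unless something else is named, and a barrier is counted from the reactant at its lowest located minimum. The calculation finds a barrier in electronic energy above the reactant at its lowest located minimum at ωB97M-V/def2-TZVP//B3LYP-D3(BJ)/def2-SVP in the gas phase that comes to 4.7 kcal/mol. This bare electronic figure is the starting point, and the other kinds of energy now come one at a time. Zero-point motion enters with a barrier in electronic energy with zero-point energy above the reactant at its lowest located minimum at ωB97M-V/def2-TZVP//B3LYP-D3(BJ)/def2-SVP in the gas phase that comes to 4.3 kcal/mol. For comparison, going from electronic energy to electronic energy with zero-point energy at B3LYP-D3(BJ)/def2-SVP in the gas phase moves the barrier, counted from the reactant at its lowest located minimum, by 0.4 kcal/mol, which counts as about the same.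

The enthalpy of activation is the enthalpy of the saddle point minus that of the reactant, with zero-point and thermal vibrational energy included. This step has a barrier in enthalpy above the reactant at its lowest located minimum at ωB97M-V/def2-TZVP//B3LYP-D3(BJ)/def2-SVP in the gas phase that comes to 3.7 kcal/mol.

Free energy comes next, with a barrier in free energy (harmonic, 1 atm) above the reactant at its lowest located minimum at ωB97M-V/def2-TZVP//B3LYP-D3(BJ)/def2-SVP in the gas phase that comes to 6.1 kcal/mol. Alongside it, going from electronic energy to free energy (harmonic, 1 atm) at B3LYP-D3(BJ)/def2-SVP in the gas phase raises the barrier, counted from the reactant at its lowest located minimum, by 1.4 kcal/mol. The treatment of the low modes is a further choice, and it leads to a barrier in free energy (low modes after Grimme, 1 atm) above the reactant at its lowest located minimum at ωB97M-V/def2-TZVP//B3LYP-D3(BJ)/def2-SVP in the gas phase that comes to 5.3 kcal/mol. In the matching comparison, going from electronic energy to free energy (low modes after Grimme, 1 atm) at B3LYP-D3(BJ)/def2-SVP in the gas phase moves the barrier, counted from the reactant at its lowest located minimum, by 0.6 kcal/mol, which counts as about the same. The standard state remains. The harmonic treatment then gives a barrier in free energy (harmonic, 1 M) above the reactant at its lowest located minimum at ωB97M-V/def2-TZVP//B3LYP-D3(BJ)/def2-SVP in the gas phase that comes to 6.1 kcal/mol. The low-mode treatment gives a barrier in free energy (low modes after Grimme, 1 M) above the reactant at its lowest located minimum at ωB97M-V/def2-TZVP//B3LYP-D3(BJ)/def2-SVP in the gas phase that comes to 5.3 kcal/mol.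

The geometries now stay fixed while the level of the single-point energy is exchanged. Computed side by side, the barrier in electronic energy above the reactant at its lowest located minimum in the gas phase, always with the saddle point and the minima on both sides as optimised at B3LYP-D3(BJ)/def2-SVP, comes to 7.1 kcal/mol at B3LYP-D3(BJ)/def2-SVP, 5.6 kcal/mol at B3LYP/6-31G(d), 6.2 kcal/mol at B3LYP-D3(BJ)/def2-TZVP, 7.4 kcal/mol at PBE0-D3(BJ)/def2-SVP and 4.7 kcal/mol at ωB97M-V/def2-TZVP. Each of these can be set against the level of the geometry itself. For the first pair, in electronic energy in the gas phase, the change from B3LYP-D3(BJ)/def2-SVP to B3LYP/6-31G(d)//B3LYP-D3(BJ)/def2-SVP lowers the barrier, counted from the reactant at its lowest located minimum, by 1.5 kcal/mol. For the second pair, in electronic energy in the gas phase, the change from B3LYP-D3(BJ)/def2-SVP to B3LYP-D3(BJ)/def2-TZVP//B3LYP-D3(BJ)/def2-SVP moves the barrier, counted from the reactant at its lowest located minimum, by 0.9 kcal/mol, which counts as about the same. For the remaining pair, in electronic energy in the gas phase, the change from B3LYP-D3(BJ)/def2-SVP to PBE0-D3(BJ)/def2-SVP//B3LYP-D3(BJ)/def2-SVP moves the barrier, counted from the reactant at its lowest located minimum, by 0.3 kcal/mol, which counts as about the same.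

Past the saddle point, the path runs on to the product `Cc1nnc(-c2ncco2)o1`. The step has a reaction energy of -43.3 kcal/mol in electronic energy between the minima at the two ends of the path at ωB97M-V/def2-TZVP//B3LYP-D3(BJ)/def2-SVP in the gas phase. It also has a reaction energy of -32.4 kcal/mol in electronic energy between the minima at the two ends of the path at B3LYP-D3(BJ)/def2-SVP in the gas phase.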